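`CC[C@@:3]1(C2OCCO2)[CH2:5][C:6](=O)[O:8]1`

Bonds to track: C5-C6 and C3-O8, in `CC[C@@:3]1(C2OCCO2)[CH2:5][C:6](=O)[O:8]1>>CC[C:3](C1OCCO1)=[CH2:5].O=[C:6]=[O:8]`. The step drawn here, read from left to right, is a loss of carbon dioxide from a beta-lactone ([2+2] cycloreversion to an alkene).

The left side is one molecule, `CC[C@@:3]1(C2OCCO2)[CH2:5][C:6](=O)[O:8]1`: a four-membered lactone ring with a five-membered dioxolane ring attached as a substituent. Labels on the lactone: C3 is the quaternary ring carbon, C5 the ring methylene, C6 the carbonyl carbon, O8 the ring oxygen. C3 also carries an ethyl group and the dioxolane, joined through the dioxolane carbon that stands between its two oxygens, and C3 is drawn as a stereocentre. C5 has two hydrogens and no substituent. The right side is two molecules: `[CH2:5]=[C:3](CC)C1OCCO1`, an alkene, and `O=[C:6]=[O:8]`, carbon dioxide. C5-C6 breaks, parting the methylene from the carbonyl carbon. C3-O8 breaks, parting the ring oxygen from the quaternary carbon. No pair of atoms that stands apart on the left is joined on the right. C3-C5 rises to a double bond, with the ethyl group and the dioxolane on the C3 end and a bare methylene at the C5 end; the stereocentre at C3 is gone. O8-C6 rises to a double bond, and O8 is now one of the two oxygens of carbon dioxide, the other being the carbonyl oxygen already on C6.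

Throughout this class one molecule becomes two; everything here is at B3LYP-D3(BJ)/def2-SVP in the gas phase, the geometries and harmonic frequencies too; a reaction energy here is the product side's energy less the reactant side's, taken between the separate, relaxed molecules of the two sides; each species counts as an ideal gas at 1 atm, 298.15 K. The correction of this step is -14.2 kcal/mol: its reaction energy is -3.4 kcal/mol in electronic energy and -17.6 kcal/mol in free energy. One molecule ends as two, so vibration has turned into free motion: the entropy term alone comes to -12.5 kcal/mol; beside the entropy term stands -1.7 kcal/mol of zero-point energy and thermal enthalpy. Leaving the class aside and counting all 8,144 computed steps in which one molecule becomes two, none larger than 24 non-hydrogen atoms, the corrections centre on a median of -15.1 kcal/mol, with four in five between -17.1 kcal/mol and -13.3 kcal/mol; for a similar step of a class not counted here: take 15.1 kcal/mol off its electronic reaction energy; margin 2.0 kcal/mol. That margin comes from the steps counted, most of which lose a small molecule, and does not hold for every class: many steps that split a molecule take off about 18 kcal/mol. -13.4 kcal/mol is the median correction of 172 counted steps of this one class; four in five of them lie from -14.3 kcal/mol to -13.1 kcal/mol; this step lies inside that range. On a further step of the class the estimate of the reaction energy in free energy is its electronic reaction energy less 13.4 kcal/mol, give or take 0.9 kcal/mol, that range's farthest reach from its median; both margins are on the correction between the two kinds of energy, neither on the level's own error. Worked on this step, the rule by the count of molecules gives -18.5 kcal/mol; computed: -17.6 kcal/mol; 0.9 kcal/mol apart, inside the count's margin of 2.0 kcal/mol. By the class's rule the estimate is -3.4 kcal/mol less 13.4 kcal/mol, or -16.8 kcal/mol: a gap of 0.8 kcal/mol to the computed -17.6 kcal/mol, inside that rule's margin of 0.9 kcal/mol; the nearer estimate is the class's.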